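`CN[CH:2]=[O:5].C[CH:8](C)[NH:7]O`

The carbonyl carbon C2 bears a hydrogen and a methylamino group, and O5 is doubly bonded to it with nothing else attached. In the partner, N7 bears a hydrogen and a hydroxyl group and is joined to C8, the isopropyl carbon that carries two methyl groups and a hydrogen: `CN[CH:2]=[O:5].C[CH:8](C)[NH:7]O>>CN[CH:2]([O:5][CH:8](C)C)[NH:7]O`. Steps of two public data sets, computed anew, with the same pattern of forming, breaking and order-changing bonds between the same elements make up its class.

Reading the left side of the arrow, one molecule is a formamide with a methyl group on its nitrogen, `CN[CH:2]=[O:5]`. The other is a hydroxylamine with an isopropyl group on its nitrogen, `C[CH:8](C)[NH:7]O`. Neither holds a ring or a formal charge as drawn. Two bonds form in this step, one breaks, and the carbonyl bond changes its order, and all of this lies among the four atoms C2, O5, N7 and C8. The isopropyl group leaves nitrogen for oxygen: C8-N7 breaks and C8-O5 forms. The nitrogen that has lost this group attaches to the formamide carbon: N7-C2 forms. C2-O5 drops to a single bond. The hydroxyl group on N7, the hydrogen on N7 and the methylamino group on C2 stay where they are as drawn, and no hydrogen changes place anywhere in the step. At the saddle point the reacting atoms form a ring of four atoms, running from C2 to O5, on to C8, on to N7 and back to C2. Two molecules enter and one leaves, `CN[CH:2]([NH:7]O)[O:5][CH:8](C)C`: C2 now bears one oxygen and two nitrogens besides its hydrogen, O5 bears the isopropyl group, and N7 bears C2 in place of C8.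

Geometries from B3LYP-D3(BJ)/def2-SVP; on them electronic energies in the gas phase, barriers from the separated molecules. Between B3LYP/def2-SVP and B3LYP-D3(BJ)/def2-SVP this step's barrier moves by -6.3 kcal/mol: from 70.8 kcal/mol to 64.5 kcal/mol. For that change the class's median is -5.4 kcal/mol over 121 steps computed alike; eight of ten lie between -7.3 kcal/mol and -4.1 kcal/mol; this step lies inside that span. A next step of this class computed alike: its barrier at B3LYP/def2-SVP plus the class's median, give or take 1.9 kcal/mol, is what to expect at B3LYP-D3(BJ)/def2-SVP: it held in eight of ten or more of these steps. For this step the sum is 65.4 kcal/mol and the barrier at B3LYP-D3(BJ)/def2-SVP 64.5 kcal/mol: 0.9 kcal/mol apart, within the allowance; taken as it is, the barrier at B3LYP/def2-SVP misses that at B3LYP-D3(BJ)/def2-SVP by 6.3 kcal/mol; this step is itself among the 121 steps counted.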